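Which bonds have to be broken and which made, named by atom label, in `C[C:10]1=[CH:7][CH:6]=[C:8](c2ccco2)[CH2:5][S:4](=O)(=O)[CH2:2]1>>C[C:10](/[CH:7]=[CH:6]\[C:8](c1ccco1)=[CH2:5])=[CH2:2].O=[S:4]=O`?

The step drawn here, read from left to right, is a cheletropic loss of sulfur dioxide from a 2,7-dihydrothiepine 1,1-dioxide to a hexa-1,3,5-triene whose middle double bond is cis along the chain.

The bonds to break are C5-S4 and C2-S4, the two links from the sulfur atom to its ring carbons. No bond is drawn between atoms that are unbonded in the reactant; what is made on the carbon side comes from bonds already there. C5-C8 rises to a double bond, C6-C7 rises to a double bond, and C10-C2 rises to a double bond. C8-C6 drops to a single bond, and C7-C10 drops to a single bond.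

The reactant `C[C:10]1=[CH:7][CH:6]=[C:8](c2ccco2)[CH2:5][S:4](=O)(=O)[CH2:2]1` is a seven-membered ring of six carbon atoms and one sulfur atom, and that sulfur atom carries two oxygen atoms, each by a double bond. S4 stands between C2 and C5, both methylene carbons. C2 has C10 as its other neighbour, and C10 carries a methyl group. C5 has C8 as its other neighbour, and C8 carries a furan ring, joined through the furan carbon next to the furan oxygen. C6 and C7 carry one hydrogen each.

The product side holds two separate molecules. One is the open chain `[CH2:2]=[C:10](C)/[CH:7]=[CH:6]\[C:8](=[CH2:5])c1ccco1`, whose six chain carbons run C2, C10, C7, C6, C8, C5, with C2 and C5 as its methylene ends. The other is `O=[S:4]=O`, which is S4 with its two oxygen atoms and with no bond to carbon.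

Only the level of the energy changes: the geometries are those of B3LYP-D3(BJ)/def2-SVP; a reaction energy is the difference between the separate, relaxed molecules of the two sides; electronic energies in the gas phase are used throughout.

For this step the calculation gives a reaction energy of 12.5 kcal/mol at B3LYP/def2-SVP and of 21.6 kcal/mol at B3LYP-D3(BJ)/def2-SVP: the reaction energy shifts by +9.1 kcal/mol.

In this class, with 137 steps counted, the shift has a median of +8.9 kcal/mol, eight of ten from +8.4 kcal/mol to +9.9 kcal/mol; this step is among those counted and lies inside that span.

With a further step of this class in hand, add 8.9 kcal/mol to its reaction energy at B3LYP/def2-SVP to estimate the one at B3LYP-D3(BJ)/def2-SVP; the margin is 1.0 kcal/mol, that span's farthest reach from its median; that margin is on the change of level alone.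

This step by the rule: 12.5 kcal/mol plus 8.9 kcal/mol comes to 21.4 kcal/mol; the calculation at B3LYP-D3(BJ)/def2-SVP has 21.6 kcal/mol, 0.2 kcal/mol away, inside the margin.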